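A: Start with what is drawn. The reactant is `[H]/[N:2]=[C:7](\O)CO[CH:6](C)[OH:9]`. C6 carries a methyl group, the hydrogen H6, the hydroxyl oxygen O9 with H9 on it, and an ether oxygen. That ether oxygen leads through a methylene group to C7, which carries a hydroxyl group and is doubly bonded to N2.

B: And the product?

A: `C[C:6](OC[CH:7](O)[NH2:2])=[O:9]`. Two hydrogens change places. C6-H6 breaks and C7-H6 forms. O9-H9 breaks and N2-H9 forms. C6-O9 rises to a double bond, and C7-N2 drops to a single bond. The reacting atoms form a ring of six atoms at the transition state.

B: What would one expect from the structures alone?

A: A forecaster who saw only the structures pictured H6 going over as a hydride and H9 as a proton. The forecaster reasoned that the loss of H6 from C6 is the event on which everything else depends, and that C7 should accept it readily. It reasoned that the proton would come over only once N2 had taken on anionic character. One saddle point was expected, but with the bond changes spread over two stages. The forecaster judged that the energy released should place the transition state in the middle of the path. For the height, the forecaster thought that a hydride transfer with no base to help would be costly, and that the oxygen on C6 and the pull of N2 on the proton should ease it somewhat.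

B: Then walk the path. Conventions before anything else.

A: For what comes now, energies are given in electronic energy at B3LYP-D3(BJ)/def2-SVP in the gas phase, unless something else is named, and a barrier is counted from the minimum at the reactant end of the path. Also, by bond order is meant the Wiberg bond order in the IAO basis, by charge the IAO charge.

B: Where do the four bonds to hydrogen stand at the reactant end of the stretch?

A: Look at H9 between O9 and N2, and at H6 between C6 and C7: at 4% of the stretch of the path in which the bonds change the electronic energy at B3LYP-D3(BJ)/def2-SVP in the gas phase is 17.0 kcal/mol above the minimum at the reactant end of the path, with C7-H6 at 1.98 Å (bond order 0.03), N2-H9 at 1.58 Å (0.19), C6-H6 at 1.11 Å (0.88), O9-H9 at 1.01 Å (0.68).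

B: Which of the two hydrogens goes over first?

A: On the sequence, the blind forecast that C7-H6 would change before N2-H9 along the path does not hold: along the path N2-H9 changes before C7-H6. Within the proton's own pair, along the path O9-H9 and N2-H9 change together.

B: Is there a pause between the proton and the other hydrogen?

A: The blind forecast that the path would run in two stages does not hold: along the path the bonds change in one stage.

B: Where on the stretch is the saddle point?

A: The transition state comes at 50% of the stretch of the path in which the bonds change. The blind forecast that the transition state would be central holds: judged by how far the bond changes have come, the transition state is central.

B: How do the bonds compare at that point?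

A: There, at the transition state, N2-H9 is further along than C7-H6, and at the transition state, O9-H9 is further along than C6-H6.

B: How high is it?

A: The top of this path corresponds to a barrier of 38.1 kcal/mol in electronic energy above the minimum at the reactant end of the path at B3LYP-D3(BJ)/def2-SVP in the gas phase. A single-point energy on the same geometries yields a barrier of 42.8 kcal/mol in electronic energy above the minimum at the reactant end of the path at ωB97M-V/def2-TZVP//B3LYP-D3(BJ)/def2-SVP in the gas phase.

B: And against the blind number?

A: Regarding the height, the blind forecast of 30.0 kcal/mol for the barrier in electronic energy above the minimum at the reactant end of the path at B3LYP-D3(BJ)/def2-SVP in the gas phase came out 8.1 kcal/mol too low.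

B: Finish at the product end. Look at the same four contacts again.

A: With H6 now next to C7 and H9 next to N2, at 98% of the stretch of the path in which the bonds change the electronic energy at B3LYP-D3(BJ)/def2-SVP in the gas phase is 16.9 kcal/mol above the minimum at the reactant end of the path, with C7-H6 at 1.13 Å (bond order 0.85), N2-H9 at 1.02 Å (0.86), C6-H6 at 1.92 Å (0.05), O9-H9 at 1.84 Å (0.06).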